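`CC(=O)c1ccc([C@@H:3]([F:4])[CH2:9][SiH3:2])cc1`

Start with the carbon that carries the fluorine. C3 bears F4, one hydrogen and a benzene ring, and that ring has an acetyl group at the position opposite. Next to C3 sits C9, a methylene carbon, and C9 bears the silyl group with Si2. So fluorine and silicon stand on neighbouring carbons. The step as drawn is `CC(=O)c1ccc([C@@H:3]([F:4])[CH2:9][SiH3:2])cc1>>CC(=O)c1ccc([CH:3]=[CH2:9])cc1.[F:4][SiH3:2]`. The new bond Si2-F4 forms, Si2-C9 breaks, C3-F4 breaks, and C9-C3 rises to a double bond. As drawn, from left to right, this step is a four-centre beta-elimination of a 2-substituted ethylsilane.

From the structures one would expect a silicon-fluorine bond and a carbon-carbon pi bond to outweigh the lost carbon-fluorine and silicon-carbon bonds. The forecaster reasoned that conjugation of the new double bond with the ring would add to that, and it concluded that the step should run downhill. The forecaster reasoned that a cyclic arrangement of C3, F4, Si2 and C9 would be costly, since the fluorine must bridge carbon and silicon at poor angles. It expected the silyl group and the benzylic position to ease a partial positive charge on C3. It expected the acetyl group to pull against that charge and push the barrier up.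

Now for the height of the climb. Energies are given in electronic energy at ωB97M-V/def2-TZVP//B3LYP-D3(BJ)/def2-SVP in the gas phase and a barrier is counted from the reactant at its lowest located minimum, unless something else is named. The calculation gives the step a barrier of 30.4 kcal/mol in electronic energy above the reactant at its lowest located minimum at ωB97M-V/def2-TZVP//B3LYP-D3(BJ)/def2-SVP in the gas phase. The blind forecast of 33.0 kcal/mol for the barrier in electronic energy above the reactant at its lowest located minimum at ωB97M-V/def2-TZVP//B3LYP-D3(BJ)/def2-SVP in the gas phase turned out 2.6 kcal/mol too high.

Zero-point energy comes next, and the step then shows a barrier of 29.0 kcal/mol in electronic energy with zero-point energy above the reactant at its lowest located minimum at ωB97M-V/def2-TZVP//B3LYP-D3(BJ)/def2-SVP in the gas phase. The enthalpy scale gives a barrier of 28.9 kcal/mol in enthalpy above the reactant at its lowest located minimum at ωB97M-V/def2-TZVP//B3LYP-D3(BJ)/def2-SVP in the gas phase. The quantity that goes into a rate is the gap between the reactant and the saddle point with all thermal terms counted. The harmonic treatment gives a barrier of 29.5 kcal/mol in free energy (harmonic, 1 atm) above the reactant at its lowest located minimum at ωB97M-V/def2-TZVP//B3LYP-D3(BJ)/def2-SVP in the gas phase. With the other standard state the step shows a barrier of 29.5 kcal/mol in free energy (harmonic, 1 M) above the reactant at its lowest located minimum at ωB97M-V/def2-TZVP//B3LYP-D3(BJ)/def2-SVP in the gas phase. Handling the low modes separately gives a barrier of 29.3 kcal/mol in free energy (low modes after Grimme, 1 atm) above the reactant at its lowest located minimum at ωB97M-V/def2-TZVP//B3LYP-D3(BJ)/def2-SVP in the gas phase. With the standard state changed as well, the step shows a barrier of 29.3 kcal/mol in free energy (low modes after Grimme, 1 M) above the reactant at its lowest located minimum at ωB97M-V/def2-TZVP//B3LYP-D3(BJ)/def2-SVP in the gas phase.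

The same structures can also be scored with other methods. On the geometries optimised at B3LYP-D3(BJ)/def2-SVP, the saddle point's and those of the minima on both sides, the barrier in electronic energy above the reactant at its lowest located minimum in the gas phase comes to 32.3 kcal/mol at B3LYP-D3(BJ)/def2-SVP, 36.9 kcal/mol at M06-2X/6-311+G(d,p), 37.6 kcal/mol at M06-2X/6-31G(d) and 30.4 kcal/mol at ωB97M-V/def2-TZVP. With B3LYP-D3(BJ)/def2-SVP as the reference, M06-2X/6-311+G(d,p)//B3LYP-D3(BJ)/def2-SVP gives a barrier, counted from the reactant at its lowest located minimum, that is 4.6 kcal/mol higher, in electronic energy in the gas phase. With B3LYP-D3(BJ)/def2-SVP as the reference, M06-2X/6-31G(d)//B3LYP-D3(BJ)/def2-SVP gives a barrier, counted from the reactant at its lowest located minimum, that is 5.3 kcal/mol higher, in electronic energy in the gas phase.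

What remains is where the step leads. The path ends with a -18.3 kcal/mol reaction energy in electronic energy between the minima at the two ends of the path at ωB97M-V/def2-TZVP//B3LYP-D3(BJ)/def2-SVP in the gas phase. The same path shows a -15.5 kcal/mol reaction energy in electronic energy between the minima at the two ends of the path at B3LYP-D3(BJ)/def2-SVP in the gas phase. The two sides show a -14.9 kcal/mol reaction energy in electronic energy between the separate, relaxed molecules of the two sides at ωB97M-V/def2-TZVP//B3LYP-D3(BJ)/def2-SVP in the gas phase. The blind forecast of -24.0 kcal/mol for the reaction energy in electronic energy between the separate, relaxed molecules of the two sides at ωB97M-V/def2-TZVP//B3LYP-D3(BJ)/def2-SVP in the gas phase turned out 9.1 kcal/mol too low.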